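Shown `C[N:3](C)C.C1CC1[CH2:4][Br:7]>>C[N+:3](C)(C)[CH2:4]C1CC1.[Br-:7]`, the forecaster thought that N3 would attack C4 from the side opposite Br7 and drive the bromine out. As drawn, from left to right, this step is a Menshutkin reaction (an amine with an alkyl halide). Partner A is `C[N:3](C)C`, which bears N3, and partner B is `[Br:7][CH2:4]C1CC1`, which bears C4 and Br7.

The drawn structures deserve a careful look, since they are all that anyone has at this stage. N3 bears three methyl groups. C4 bears two hydrogens, the bromine Br7 and a three-membered ring. One bond forms, N3-C4, and one breaks, C4-Br7. The nitrogen ends with a formal positive charge and the bromine leaves as an anion.

What has to be known about the ring on C4? The forecaster reasoned that the compact ring would leave the approach of N3 open. It argued that the ring would have no cationic intermediate to stabilise. How high, then, would the barrier be? The forecaster concluded that it should be the barrier that a neutral amine meets at a primary bromide. And what would the saddle point look like? The forecaster pictured C4-Br7 stretched past its resting length. It expected N3-C4 to be considerably formed at that point. It judged that bond making and bond breaking would be balanced and that the transition state would be central.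

Each of these claims can be checked, and each check needs its own quantity: a length, a bond order, an energy. Does the path stop anywhere on its way, or does it cross one saddle point and nothing else? The path runs in one stage.

A distance at a saddle point means little without the distance it started from, so the breaking bond has to be read from the reactant end onward. How long is C4-Br7 at the start, and how long at the saddle point? The optimised structures have C4-Br7 at 2.01 Å at the reactant end of the path and C4-Br7 at 2.49 Å at the transition state. The forecast of 2.50 Å for C4-Br7 was 0.01 Å too long, which counts as a hit.

The same care applies to the new bond, whose length at the saddle point has to be read against its length in the finished cation. What are those two distances for N3-C4? The calculation has N3-C4 at 1.53 Å at the product end of the path and N3-C4 at 2.48 Å at the transition state. The forecast of 2.10 Å for N3-C4 was 0.38 Å too short.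

Lengths are one ruler, and a careful reader asks for a second. By bond order is meant the Wiberg bond order in the IAO basis, by charge the IAO charge, at B3LYP-D3(BJ)/ma-def2-SVP (with p functions on hydrogen). The saddle point carries an N3-C4 bond order of 0.19 at the transition state and a C4-Br7 bond order of 0.48. N3-C4 has covered 20% of the way to its product bond order, and C4-Br7 has covered 49% of the way to its product bond order. Bond breaking runs ahead of bond making, so the two are less balanced than the forecaster expected. On average the two forming and breaking bonds stand at 34% of their change in bond order. As to where the saddle point lies along the path, the blind forecast that the transition state would be central does not hold: this is an early transition state.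

What does it cost to reach such a structure? Energies have to enter now, and their convention comes ahead of them. Unless something else is named, an energy here is an electronic energy at PBE0-D3(BJ)/def2-TZVP on geometries from B3LYP-D3(BJ)/ma-def2-SVP (with p functions on hydrogen) in a conductor-like polarizable continuum model of acetonitrile, and a barrier is counted from the complex of the two partners; the geometries were optimised in that medium too. A barrier can be taken apart, and the first thing to ask is which partner pays for the deformation. The electronic distortion energy of partner B at B3LYP-D3(BJ)/ma-def2-SVP (with p functions on hydrogen) in a conductor-like polarizable continuum model of acetonitrile, 13.1 kcal/mol, is larger than that of partner A, 0.1 kcal/mol. Set against that cost stands an electronic interaction energy of -8.3 kcal/mol between the two distorted partners at the transition state at B3LYP-D3(BJ)/ma-def2-SVP (with p functions on hydrogen) in a conductor-like polarizable continuum model of acetonitrile.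

Two pairs of frontier orbitals can be set against each other, and a sceptic wants to know how they compare. The gap from the HOMO of partner A to the LUMO of partner B at B3LYP-D3(BJ)/ma-def2-SVP (with p functions on hydrogen), 5.4 eV, is smaller than the gap from the HOMO of partner B to the LUMO of partner A at B3LYP-D3(BJ)/ma-def2-SVP (with p functions on hydrogen), 7.9 eV. The drawn ends differ in formal charge: two neutral molecules on one side, a cation and an anion on the other. How much charge has crossed at the saddle point? Partner A has given up 0.18 e of charge at the transition state, and partner B has taken up 0.18 e of charge at the transition state.

What separates the two ends of the path? The balance of the step comes to a reaction energy of -26.7 kcal/mol in electronic energy between the minima at the two ends of the path at PBE0-D3(BJ)/def2-TZVP//B3LYP-D3(BJ)/ma-def2-SVP (with p functions on hydrogen) in a conductor-like polarizable continuum model of acetonitrile.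

That leaves the height of the barrier, and the question of how firmly that height is fixed. Keeping the structures of the saddle point and of the minima on both sides as B3LYP-D3(BJ)/ma-def2-SVP (with p functions on hydrogen) gave them, the barrier in electronic energy above the complex of the two partners in a conductor-like polarizable continuum model of acetonitrile is 8.6 kcal/mol at B3LYP-D3(BJ)/ma-def2-SVP (with p functions on hydrogen), 9.4 kcal/mol at B3LYP-D3(BJ)/def2-TZVP, 14.2 kcal/mol at ωB97M-V/def2-TZVP, 14.3 kcal/mol at ωB97X-D/def2-TZVP and 13.1 kcal/mol at PBE0-D3(BJ)/def2-TZVP. The blind forecast of 23.0 kcal/mol for the barrier in electronic energy above the complex of the two partners at PBE0-D3(BJ)/def2-TZVP//B3LYP-D3(BJ)/ma-def2-SVP (with p functions on hydrogen) in a conductor-like polarizable continuum model of acetonitrile was 9.9 kcal/mol too high.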